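On seeing `COC[N:6]=[N+:4]=[N-:2].COC[CH:5]=[C:1](C)C>>COC[N:6]1[N:4]=[N:2][C:1](C)(C)[C@H:5]1COC`, the forecaster reasoned that the azide and the alkene would react through a single transition state. As drawn, from left to right, this step is a 1,3-dipolar cycloaddition of an azide to an alkene. Partner A is `COC[N:6]=[N+:4]=[N-:2]`, which bears N2, N4 and N6, and partner B is `COC[CH:5]=[C:1](C)C`, which bears C1 and C5. Read from the drawing, N6 is the azide nitrogen that bears the methoxymethyl group, N4 is the central nitrogen and N2 is the terminal one. On the alkene, C5 bears one hydrogen and a methoxymethyl group, and C1 bears two methyl groups. N6-C5 and N2-C1 are the two bonds that form, so a five-membered ring closes. N6-N4 drops to a single bond, and C5-C1 drops to a single bond as well. The drawn product has N4 and N2 joined by a double bond. Every atom of both reactants stays in the product.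

The forecaster reasoned that the two methyl groups on C1 should hold N2 at a distance at the transition state. It expected N2-C1 to stay the longer of the two forming bonds, with N6-C5 at the less substituted carbon the shorter one. It expected that difference to be moderate. The forecaster argued that an alkyl azide would be a weak dipole. It thought that an unactivated alkene with this many substituents would be a weak partner as well. The forecaster expected the methyl groups and the extra methoxymethyl group to add to the barrier. The forecaster pictured both forming bonds as roughly midway between van der Waals contact and their product lengths. It inferred that the ring geometry would be partly established already. The forecaster concluded that the transition state would be central.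

The optimised geometry is the place to begin. The saddle point shows N6-C5 measuring 2.17 Å at the transition state. The forecast of 2.15 Å for N6-C5 was 0.02 Å too short, which counts as a hit. At the other end of the new ring, the optimised structure has N2-C1 measuring 2.13 Å. The forecast of 2.30 Å for N2-C1 was 0.17 Å too long. For scale, the closed ring has N6-C5 measuring 1.47 Å at the product end of the path and N2-C1 measuring 1.50 Å.

The next question concerns the electrons in these bonds. The charges are IAO charges and the bond orders are of Wiberg's kind, in the IAO basis, at B3LYP-D3(BJ)/def2-SVP. At the saddle point the forming bonds carry an N6-C5 bond order of 0.31 at the transition state and an N2-C1 bond order of 0.35. The bonds already present in the partners carry an N6-N4 bond order of 1.43, a C5-C1 bond order of 1.48 and an N4-N2 bond order of 2.06. Set against the whole path, N6-C5 stands at 32% of its change in bond order, and N2-C1 stands at 37% of its change in bond order. On average the two forming bonds stand at 34% of their change in bond order, alongside a synchronicity of 0.93 at the transition state. On where the saddle point sits along the path, the blind forecast that the transition state would be central does not hold: the transition state is early.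

What do the separated partners offer in their frontier orbitals? Partner A has the HOMO of partner A at -7.3 eV at B3LYP-D3(BJ)/def2-SVP and the LUMO of partner A at -0.8 eV at B3LYP-D3(BJ)/def2-SVP. Partner B has the HOMO of partner B at -6.5 eV at B3LYP-D3(BJ)/def2-SVP and the LUMO of partner B at 0.2 eV at B3LYP-D3(BJ)/def2-SVP. Two pairings are open to them, and the gap from the HOMO of partner B to the LUMO of partner A at B3LYP-D3(BJ)/def2-SVP, 5.7 eV, is smaller than the gap from the HOMO of partner A to the LUMO of partner B at B3LYP-D3(BJ)/def2-SVP, 7.6 eV. Which way has charge moved at the saddle point? On the two sides of the forming ring, partner B has given up 0.09 e of charge at the transition state, and partner A has taken up 0.09 e of charge at the transition state. Among the reacting atoms, the path starts with C5 with a charge of -0.18 e at the reactant end of the path and comes to C5 with a charge of -0.11 e at the transition state. The azide side has N6 with a charge of -0.31 e at the reactant end of the path, then N6 with a charge of -0.24 e at the transition state.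

What does it cost to bring the partners into this geometry? The energies of this discussion keep to one convention: the setting, unless another is named: electronic energy with zero-point energy, PBE0-D3(BJ)/def2-TZVP//B3LYP-D3(BJ)/def2-SVP, the gas phase, with a barrier measured from the separated molecules. On the distortion of the two partners, the electronic distortion energy of partner B at B3LYP-D3(BJ)/def2-SVP in the gas phase, 11.2 kcal/mol, is smaller than that of partner A, 22.5 kcal/mol. The 22.5 kcal/mol of electronic energy to distort partner A, the 11.2 kcal/mol of electronic energy to distort partner B and the electronic interaction energy of -20.5 kcal/mol between them add up to the barrier of 13.2 kcal/mol in electronic energy above the separated molecules at B3LYP-D3(BJ)/def2-SVP in the gas phase. The step as a whole comes out with a reaction energy of -28.2 kcal/mol at PBE0-D3(BJ)/def2-TZVP//B3LYP-D3(BJ)/def2-SVP in the gas phase, in electronic energy with zero-point energy, between the separate, relaxed molecules of the two sides. For the climb itself, the calculation gives a barrier of 20.0 kcal/mol at PBE0-D3(BJ)/def2-TZVP//B3LYP-D3(BJ)/def2-SVP in the gas phase, in electronic energy with zero-point energy, above the separated molecules. The blind forecast of 23.0 kcal/mol for the barrier in electronic energy with zero-point energy above the separated molecules at PBE0-D3(BJ)/def2-TZVP//B3LYP-D3(BJ)/def2-SVP in the gas phase was 3.0 kcal/mol too high.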